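I read the drawing: `c1c(ccc2c1c(c(c(C)n2)C(/[CH:3]=[CH:7]/c1ccco1)=O)-c1ccccc1)Cl.[cH:4]1[cH:9]o[cH:5][cH:2]1>>[C@H:5]12[C@H:7](c3ccco3)[C@@H:3](C(c3c(-c4ccccc4)c4cc(Cl)ccc4nc3C)=O)[C@@H:9]([CH:4]=[CH:2]2)O1`. C3 bears a carbonyl group. That carbonyl carbon sits on a quinoline ring with a methyl group, a phenyl group and a chlorine. C7 bears a furan ring of its own. In the furan, C5 and C9 are the two carbons bonded to the ring oxygen, and C2 and C4 lie between them.

Now the bonds. Two bonds have to form: C7-C5 and C3-C9. C3-C7 becomes a single bond. C2-C4 becomes double. C5-C2 and C4-C9 drop to single bonds. In the product the ring oxygen bridges C5 and C9. I commit to that picture.

Read left to right, the step is a Diels-Alder reaction.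

What would one expect from the structures? The forecaster was given the drawings, the changing bonds, the method and the questions, but no number. The forecaster reasoned that the furan would have to give up the stabilisation of its ring. The forecaster thought the alkene would be only moderately activated by its single ketone. It reasoned that the furyl ring on C7 would reduce the electrophilicity of the double bond. The forecaster concluded that these costs would decide the barrier.

The forecaster reasoned that C7 would be the electrophilic end, the carbon beta to the carbonyl group. Attack there would place negative charge on C3. It thought the ketone would take that charge up as an enolate. The forecaster expected C7-C5 to be shorter than C3-C9 at the saddle. The energies and coordinates rest on OrbMol v2, which is a neural network potential. The potential was trained to match ωB97M-V with def2-TZVPD. Geometries and energies both carry a correction from a small network trained on related steps at the potential's target DFT level.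

Now the transition state. I take the two forming bonds. C7-C5 in the transition structure, 2.05 Å, is shorter than C3-C9, 2.18 Å. On the bond at C7, the blind forecast of 2.08 Å for C7-C5 at the saddle was 0.03 Å too long. The guess of 2.32 Å for C3-C9 turned out 0.14 Å too long.

Next, the bond orders. GFN2-xTB yielded both the charges and the Wiberg bond orders. The saddle point carries a C7-C5 bond order of 0.39 at the transition state and a C3-C9 bond order of 0.32. The alkene bond shows a C3-C7 bond order of 1.35. The furan ring shows a C5-C2 bond order of 1.29, a C2-C4 bond order of 1.55 and a C4-C9 bond order of 1.32.

Which partner gives electrons? The furan has given up electron density at the transition state, and the substrate has taken up electron density at the transition state.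

I check the product too. It has a C7-C5 length of 1.57 Å at the product end of the path and C3-C9 at 1.58 Å at the path's end.

Now the energy.

Barriers are counted from the complex of the two partners, as gas-phase electronic energy.

I put the climb at a 25.2 kcal/mol barrier. The blind guess of 26.0 kcal/mol for the barrier proved 0.8 kcal/mol too high. For the step as a whole, I note a reaction energy that comes to -2.7 kcal/mol between the minima at either end. Just one starting arrangement and conformer of the partners was followed.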